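The bonds to be made and broken are read from the labelled reaction `C/[N:5]=[N+:3](\C)[N-:7]c1ccccc1.Br[C:9]#[CH:6]>>C[N:5]1[N:3](C)[N:7](c2ccccc2)[C:9](Br)=[CH:6]1`. The step drawn here, read from left to right, is a 1,3-dipolar cycloaddition of an azimine to an alkyne. The azimine `C/[N:5]=[N+:3](\C)[N-:7]c1ccccc1` is an open chain of three nitrogen atoms, N5, N3 and N7. N3, the middle atom, carries a methyl group and the formal positive charge, and it is joined to N5 by a double bond and to N7 by a single bond. N5, at one end of the chain, carries a methyl group of its own. N7, at the other end, carries the phenyl group and the formal negative charge. The alkyne `[CH:6]#[C:9]Br` has a triple bond between C6 and C9, with bromine on C9 and hydrogen on C6. Two bonds form, N5-C6 and N7-C9: the nitrogen end with the methyl group attaches to the carbon with the hydrogen, and the nitrogen end with the phenyl group attaches to the carbon with the bromine. No bond breaks outright. N5-N3 drops to a single bond, and the triple bond C6-C9 becomes a double bond. At the saddle point the reacting atoms N5, N3, N7, C9 and C6 form a ring of five atoms. The product `CN1C=C(Br)N(c2ccccc2)N1C` holds a new five-membered ring of three nitrogen atoms and two carbon atoms, and it carries formal charges on none of its atoms. Both barriers are electronic energies in the gas phase, counted from the separated molecules, on geometries from B3LYP-D3(BJ)/def2-SVP. Between B3LYP/def2-SVP and B3LYP-D3(BJ)/def2-SVP this step's barrier moves by -9.6 kcal/mol: from 20.6 kcal/mol to 11.0 kcal/mol. Of its class 255 steps are computed alike: for them that move has a median of -8.8 kcal/mol, and eight of ten lie between -10.2 kcal/mol and -7.4 kcal/mol: this step lies inside that span. What to allow for on a next step of this class computed alike: 1.4 kcal/mol around the barrier at B3LYP/def2-SVP with the class's median added, as in eight of ten or more of these steps. For this step the sum is 11.8 kcal/mol and the barrier at B3LYP-D3(BJ)/def2-SVP 11.0 kcal/mol: 0.8 kcal/mol apart, within the allowance.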